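`COC(=O)c1ccc([CH2:6][CH2:7][O:5][CH:1]=[O:4])cc1>>COC(=O)c1ccc([CH:6]=[CH2:7])cc1.[O:5]=[CH:1][OH:4]`

`Fc1ccccc1[CH2:6][CH2:7][O:5][CH:1]=[O:4]>>[OH:4][CH:1]=[O:5].Fc1ccccc1[CH:6]=[CH2:7]`

Read from left to right, both reactions drawn here are of one class: each is an ester pyrolysis (syn elimination of an acid from a carboxylic or carbonic ester).

What stays the same in the 4-(methoxycarbonyl)phenyl member and the 2-fluorophenyl member is the working end of the molecule, a formate ester on a two-carbon chain. C6 is the benzylic methylene carbon and carries H6. It is joined to C7, the second methylene carbon, which carries the ester oxygen O5. O5 is bonded to the formyl carbon C1, and C1 carries the carbonyl oxygen O4. In both members H6-O4 forms, H6-C6 breaks and C7-O5 breaks. The reacting atoms H6, C6, C7, O5, C1 and O4 form a ring of six atoms at the transition state. C6-C7 rises to a double bond, O5-C1 rises to a double bond, and C1-O4 drops to a single bond.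

The one group that is changed is the aryl group on C6, a reacting atom whose bond to H6 breaks. The 4-(methoxycarbonyl)phenyl member has its methoxycarbonyl group on the ring carbon opposite the one bonded to C6, the para position. The 2-fluorophenyl member has its fluorine on the ring carbon next to the one bonded to C6, the ortho position. Each of these substituents stands on the ring, off the six reacting atoms. Each member gives formic acid, with the former H6 on O4 and O5 as its carbonyl oxygen, and a styrene whose vinyl group is made of C6 and C7, with the aryl ring carried over unchanged.

For either member a barrier is the height above the reactant at its lowest located minimum; no lower barrier is named where the two lie within 1.0 kcal/mol; the barriers are told at B3LYP-D3(BJ)/def2-SVP, in the gas phase, all of them; one set of geometries, from B3LYP-D3(BJ)/def2-SVP, serves both kinds of energy, and the harmonic frequencies come from there too; zero-point-corrected means that the zero-point energy of the harmonic vibrations is added to the electronic energy.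

In electronic energy one finds a barrier of 45.1 kcal/mol for the 4-(methoxycarbonyl)phenyl member and of 46.7 kcal/mol for the 2-fluorophenyl member: the two lie 1.6 kcal/mol apart, and the 4-(methoxycarbonyl)phenyl member has the lower barrier.

The barriers in the zero-point-corrected energy are 40.4 kcal/mol for the 4-(methoxycarbonyl)phenyl member and 41.9 kcal/mol for the 2-fluorophenyl member: the 4-(methoxycarbonyl)phenyl member has the lower one, by 1.5 kcal/mol.

Between electronic energy and the zero-point-corrected energy the two barriers move by -4.7 kcal/mol (the 4-(methoxycarbonyl)phenyl member) and -4.8 kcal/mol (the 2-fluorophenyl member); the 2-fluorophenyl member's barrier less the 4-(methoxycarbonyl)phenyl member's makes a gap of +1.6 kcal/mol before the change and of +1.5 kcal/mol after, a move of 0.1 kcal/mol.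

With 157 pairs of 169 reactions of this class counted, the same change of the kind of energy moves a barrier by 4.6 kcal/mol in the median and a pair's gap by 0.2 kcal/mol, sizes without sign; eight of ten gaps move by 0.4 kcal/mol or less; among the 105 pairs with a called gap in electronic energy the order is the same in the zero-point-corrected energy for 102, the other way round for none and too close to call for 3; this pair is one of those counted.

When a further pair of the class is taken up, what the gap is in electronic energy serves as the estimate in the zero-point-corrected energy, and 0.4 kcal/mol is what eight of ten keep within; a barrier by itself moves by 4.6 kcal/mol in the median, at least twice as far as a gap (0.2 kcal/mol); these numbers are on the change of the kind of energy alone, not on how true the harmonic treatment is.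

For this pair the gap's move is 0.1 kcal/mol: within the 0.4 kcal/mol of eight in ten; the pair's order holds: the 4-(methoxycarbonyl)phenyl member has the lower barrier in electronic energy and in the zero-point-corrected energy.

How often such an estimate holds was counted on some computed cases of the class; for further cases it may hold less often.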